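A: Take the reaction as drawn, `C1CCC([C@H:3]2[CH:1]=[CH:9][CH2:8]2)C1>>C1CCC(/[CH:3]=[CH:1]\[CH:9]=[CH2:8])C1`. On the left, C3 bears a cyclopentyl group and one hydrogen, and it sits in a four-membered ring with C1, C9 and C8.

B: What do the other ring atoms carry?

A: C1 and C9 carry one hydrogen each and share the ring's double bond. C8 is a methylene carbon, bonded to C9 and to C3. The cyclopentyl group is the one substituent on the ring, so C3 is the one ring carbon that bears a carbon group.

B: Is C3 a stereocentre?

A: On the left, yes: it has a hydrogen, the cyclopentyl group, C1 and C8 around it, and the drawing fixes their arrangement. On the right it is a double-bond carbon.

B: And what does the right side look like?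

A: The ring of four is gone. The same four carbons now form an open chain running C3, C1, C9, C8, with the cyclopentyl group still on C3 and C8 as a methylene end. The chain is a diene, with double bonds at C3-C1 and C9-C8 and a single bond at C1-C9. As drawn, the cyclopentyl group and C9 stand cis across C3-C1.

B: Does anything move apart from the electrons of the ring?

A: No hydrogen changes its carbon, and the five-membered ring of the cyclopentyl group is drawn alike on both sides. The two structures are isomers. One ring bond has to go, the one between C3 and C8, and no new bond forms between atoms that were apart.

B: What does it cost to open that ring?

A: Each number in a solvent rests on single points at the gas-phase geometries, in electronic energy at B3LYP-D3(BJ)/def2-SVP, and is set against the gas phase; the barrier is counted from the minimum at the reactant end of the path; up to 0.5 kcal/mol counts as about the same. The ring opening comes with a barrier of 37.4 kcal/mol in the gas phase.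

B: For acetonitrile, the conductor-like model lowers the barrier by 0.1 kcal/mol; SMD raises it by 0.2 kcal/mol: both count as about the same as in the gas phase.

A: For toluene, the conductor-like model lowers the barrier by 0.1 kcal/mol; SMD raises it by 0.4 kcal/mol: both count as about the same as in the gas phase.

B: In the conductor-like model the barrier comes out about the same in acetonitrile and in toluene: 0.0 kcal/mol apart.

A: By charge is meant the IAO charge.

B: The labelled atoms are the four ring carbons of `[CH:9]1=[CH:1][C@H:3](C2CCCC2)[CH2:8]1`: C3-C8 breaks, C3-C1 and C9-C8 each rise to a double bond, and C1-C9 drops to a single bond.

A: Signs aside, the labelled atoms bear about as much charge at the transition state as at the reactant end of the path. In every 100 steps computed alike whose labelled atoms bear about as much charge, signs aside, at the transition state, acetonitrile in the conductor-like model lowers the barrier in 51, raises it in 16 and leaves it about the same in 33: this step belongs to the 33 with about the same barrier; in SMD acetonitrile leaves this step's barrier about the same.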